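`C1COC([C:3]#[N+:7][S-:2])O1.Fc1cccc([CH:4]=[O:1])c1`

C3-C4 and S2-O1 are the two bonds to be made in `C1COC([C:3]#[N+:7][S-:2])O1.Fc1cccc([CH:4]=[O:1])c1>>Fc1cccc([C@H:4]2[C:3](C3OCCO3)=[N:7][S:2][O:1]2)c1`. The step drawn here, read from left to right, is a 1,3-dipolar cycloaddition of a nitrile sulfide to a carbonyl group. This way round is one of two ways in which these two partners could add; calculation alone does not settle which way such partners take in an experiment. The dipole is `[S-:2][N+:7]#[C:3]C1OCCO1`, a linear chain of C3, N7 and S2 in which C3 and N7 share a triple bond, N7 carries a formal positive charge and S2 a formal negative charge. Beyond the chain, C3 bears a five-membered dioxolane ring, attached through the ring carbon that stands between its two oxygen atoms. The partner is `[O:1]=[CH:4]c1cccc(F)c1`, an aromatic aldehyde: C4 carries one hydrogen and a benzene ring with a fluorine meta to it, and C4 is double-bonded to O1. The carbon end of the dipole, C3, meets the carbonyl carbon C4, and the sulfur end, S2, meets the carbonyl oxygen O1. C4-O1 drops to a single bond, and C3-N7, triple in the dipole, is a double bond in the product. In `Fc1cccc([C@@H:4]2[O:1][S:2][N:7]=[C:3]2C2OCCO2)c1` a new five-membered ring holds C3, N7, S2, O1 and C4, and the molecule carries no formal charge. C4 is now a stereocentre bearing hydrogen, the aryl ring, O1 and C3. Geometries from B3LYP-D3(BJ)/def2-SVP; on them electronic energies in the gas phase, barriers from the separated molecules. This step's barrier is 21.3 kcal/mol at B3LYP/def2-SVP and 11.3 kcal/mol at B3LYP-D3(BJ)/def2-SVP: it moves by -10.0 kcal/mol. The median move among 52 steps of its class computed alike is -7.7 kcal/mol; eight of ten are found in the span from -9.1 kcal/mol to -6.0 kcal/mol: this step lies under the lower end of that span. For a next step computed alike, put the B3LYP-D3(BJ)/def2-SVP barrier at the B3LYP/def2-SVP barrier plus the class's median, allowance 1.7 kcal/mol: no fewer than eight of ten counted steps lay within the allowance. Left as it stands, this step's 21.3 kcal/mol at B3LYP/def2-SVP lies 10.0 kcal/mol from its barrier at B3LYP-D3(BJ)/def2-SVP; the median puts the sum at 13.6 kcal/mol, a distance of 2.3 kcal/mol: outside the allowance. This step does not belong to the 52 steps counted.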